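A: Start at the benzene ring. At opposite corners it carries an ether chain, which ends in a cyclohexane ring, and an amine nitrogen, which joins it to a pyrimidine ring.

B: And the pyrimidine carries a piperidine ring, bonded through the piperidine nitrogen. Let us see it: `C1CCCC(CCCOc2ccc(cc2)Nc2nc[cH:9][c:6](n2)[N:5]2[CH2:4][CH2:2][CH:8]([CH2:3][CH2:1]2)[Cl:7])C1`

A: N5 is that nitrogen, and it bonds to C6 of the pyrimidine. C9 sits beside C6. Across the piperidine from N5, C8 holds Cl7.

B: Which atoms take part in the motion?

A: The ring C3-C1-N5-C4-C2-C8. C1 and C4 flank N5, while C3 and C2 flank C8. The step is a piperidine ring leaving its chair.

B: Where do the numbers come from?

A: The energies and coordinates were taken from a neural network potential named OrbMol v2.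

B: Where does the chlorine point at the start, and what shape does the ring reach?

A: In the chair, Cl7 on C8 is equatorial. The ring sets out as a chair and finishes as a boat-like form.

B: N5 bears the pyrimidine as well as C1 and C4. What does that nitrogen do along the way?

A: The sum of the three bond angles at N5 moves from about 355° through 359° at the transition state to about 360°.

B: And the link N5-C6, between the piperidine and the pyrimidine?

A: The departure from flat about N5-C6 measures about 0° at the transition state.

B: What was the method trained to copy?

A: The potential imitates ωB97M-V with def2-TZVPD.

B: How deep is the fold of the ring at each point?

A: The total pucker of the ring reads 0.60 Å at the transition state, against 0.56 Å in the chair and 0.75 Å in the boat-like form.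

B: What does the step cost?

A: Numbers mean gas-phase electronic energy, measured from the first minimum, save where noted. The chair has to climb a barrier of 6.8 kcal/mol in electronic energy. One initial conformer lies behind the barrier.

B: And with heat and entropy counted?

A: The calculation gives 6.9 kcal/mol as the free energy of activation at 298 K (Grimme's treatment of low modes).

B: Where does the motion end up?

A: The end lies 3.6 kcal/mol above the start in electronic energy. The boat-like form faces a return barrier of 3.2 kcal/mol in electronic energy. The free energy of the step at 298 K comes to 3.6 kcal/mol.

B: What remains open about this ring?

A: Other ways out of this chair, and the other chair, were not computed.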